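`CC[C@@H:9](CC(C)C)[C:3](=O)[CH:4]=[N+:8]=[N-:6]`

The carbonyl carbon C3 of the reactant stands between two carbons: C9, a stereocentre that bears an ethyl group, an isobutyl group and one hydrogen, and C4, which bears one hydrogen and the diazo unit of N8 and N6: `CC[C@@H:9](CC(C)C)[C:3](=O)[CH:4]=[N+:8]=[N-:6]>>CC[C@@H:9](CC(C)C)[CH:4]=[C:3]=O.[N:8]#[N:6]`. The step drawn here, read from left to right, is a Wolff rearrangement.

The reactant is an open-chain diazo ketone. The oxygen sits on C3 as a carbonyl group, and C3 carries no hydrogen. C4 is the diazo carbon, joined to C3 by a single bond and to N8 by a double bond. N8 bears a formal positive charge and is joined by a double bond to the terminal nitrogen N6, which bears a formal negative charge, and the molecule as a whole is neutral. C9 is joined to C3 by a single bond and is separated from C4 by C3. The two chains on C9 are saturated: the ethyl group has two carbons, and the isobutyl group has four, with a methylene attached to C9 and a branch carrying two methyl groups at its far end. These chains, the hydrogen on C9 and the hydrogen on C4 stay where they are drawn.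

Five bonds change in the step as drawn: one forms, two break and two change their order. C4-N8 breaks, and N8 and N6 separate from the organic fragment as a molecule of dinitrogen, in which N8-N6 rises to a triple bond and the formal charges are gone. C9-C3 breaks and C9-C4 forms, and C3-C4 rises to a double bond. The organic product is a ketene: C3 now bears two double bonds, to the oxygen and to C4, and C4 bears C9 and one hydrogen.

Counted from the reactant at its lowest located minimum; in this class one molecule passes through the saddle point; all at B3LYP-D3(BJ)/def2-SVP, geometries and harmonic frequencies too, as an ideal gas at 298.15 K and 1 atm. A Gibbs free energy of activation adds to the electronic barrier the changes in zero-point energy, thermal enthalpy and, times minus the temperature, entropy. 41.8 kcal/mol in electronic energy, 38.2 kcal/mol in free energy: a correction of -3.6 kcal/mol. The entropy term alone comes to -0.8 kcal/mol: a single molecule keeps its translation and nearly all its rotation on the way to the saddle point. Over 104 counted reactions of the class: a median of -4.9 kcal/mol, -5.6 kcal/mol to -3.6 kcal/mol for four in five; here it lies at the upper end of that range. Taking 4.9 kcal/mol off the electronic barrier of each of these reactions gave the one in free energy to within 1.3 kcal/mol in at least four cases in five: the margin to keep. For this reaction the median correction gives 36.9 kcal/mol, the computed barrier 38.2 kcal/mol: a gap of 1.3 kcal/mol, inside the margin. On the same geometries the more reliable ωB97M-V/def2-TZVP gives this step an electronic barrier of 33.7 kcal/mol.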